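As a synthetic chemist I read the drawing long before I open any energies, so start with what hangs on each reacting atom. One partner is the sulfine `N#CC[C:8](CC#N)=[S+:1][O-:3]`. Its carbon, C8, carries two cyanomethyl groups, each a methylene with a cyano group on it. C8 is double-bonded to S1, and S1 carries O3, with a positive charge drawn on sulfur and a negative charge drawn on oxygen. The other partner is the alkyne `C[C:9]#[C:5]C=O`. Its triple bond runs between C9 and C5. C9 carries a methyl group and C5 carries a formyl group, so the aldehyde sits right next to one end of the triple bond and the methyl sits on the other end.

The reaction as drawn is `N#CC[C:8](CC#N)=[S+:1][O-:3].C[C:9]#[C:5]C=O>>C[C:9]1=[C:5](C=O)[C:8](CC#N)(CC#N)[S:1][O:3]1`. As drawn, from left to right, this step is a 1,3-dipolar cycloaddition of a sulfine (a thiocarbonyl oxide) to an alkyne.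

Now read the two sides against each other. Two new bonds must form: C8-C5, which joins the sulfine carbon to the alkyne carbon bearing the formyl group, and O3-C9, which joins the oxygen to the alkyne carbon bearing the methyl group. C8-S1 drops to a single bond. C5-C9 goes from a triple bond in the drawing to a double bond. The formal charges on S1 and O3 are gone on the right-hand side. The product is a ring of five atoms: C8, S1, O3, C9 and C5. C8 keeps both cyanomethyl groups, C5 keeps the formyl group and C9 keeps the methyl group. The cyano groups and the aldehyde carbonyl look the same on both sides of the arrow.

The drawing leaves several things open. How high is the transition state, and where on the path does it lie? At what point along the path is each new bond halfway changed? How many stages does the path have?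

What follows is electronic energy at B3LYP-D3(BJ)/def2-SVP in the gas phase wherever nothing else is named, with each barrier counted from the complex of the two partners. By bond order is meant the Wiberg bond order in the IAO basis.

The two contacts to watch are C8-C5 and O3-C9. On the way up, at 26% of the stretch of the path in which the bonds change the electronic energy at B3LYP-D3(BJ)/def2-SVP in the gas phase is 18.3 kcal/mol above the complex of the two partners, with C8-C5 at 2.45 Å (bond order 0.16), O3-C9 at 2.19 Å (0.20).

Next comes the top of the climb. The path has a 20.2 kcal/mol barrier in electronic energy above the complex of the two partners at B3LYP-D3(BJ)/def2-SVP in the gas phase. A second method gives a 26.9 kcal/mol barrier in electronic energy above the complex of the two partners at ωB97M-V/def2-TZVP//B3LYP-D3(BJ)/def2-SVP in the gas phase.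

As for its place, the transition state lies at 38% of the stretch of the path in which the bonds change. Judged by how far the bond changes have come, the transition state is early. On the number of stages, the path has a single stage.

Now take the midpoint of each new bond. For the link from the sulfine carbon to the alkyne, C8-C5 is half changed at 53% of the stretch of the path in which the bonds change. For the link from the oxygen to the alkyne, O3-C9 is half changed at 54% of that stretch.

Then go to the far end of that stretch and read the same two contacts again. There, at 100% of the stretch of the path in which the bonds change the electronic energy at B3LYP-D3(BJ)/def2-SVP in the gas phase is 37.5 kcal/mol below the complex of the two partners, with C8-C5 at 1.63 Å (bond order 0.94), O3-C9 at 1.37 Å (1.09).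

The point at 100% of that stretch is not the path's end: its energy stands 25.0 kcal/mol above the minimum at the product end of the path. The step has a reaction energy of -62.5 kcal/mol in electronic energy between the minima at the two ends of the path at B3LYP-D3(BJ)/def2-SVP in the gas phase. Oxidised sulfur needs a larger basis than def2-SVP. With the geometries unchanged, a better level, ωB97M-V/def2-TZVP, gives this step a reaction energy of -55.4 kcal/mol.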